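On first seeing `[H]/N=C(/C#N)OC=O` and `N=C=C=NOC=O`, the forecaster thought of an acyloxy shift run through a cycle of six atoms. The drawn structures give the frame. In the labelled reactant `[H]/N=[C:2](/[C:9]#[N:8])[O:1][CH:3]=[O:5]` the formate group hangs on C2 through O1, and C2 also carries the imine nitrogen and the cyano group made of C9 and N8. In the labelled product `N=[C:2]=[C:9]=[N:8][O:5][CH:3]=[O:1]` the same formate group sits on N8 through O5. So C2-O1 breaks and O5-N8 forms. C3 keeps both its oxygens and only swaps which one is drawn double. The ring of reacting atoms runs O5, C3, O1, C2, C9, N8.

Now the forecaster's reasoning, kept short. The forecaster reasoned that a transposition of this kind would normally be easy. It expected two features to make this one costly. The forecaster argued that the linear cyano group would have to bend before N8 could meet O5, and that the triple bond would be disrupted on the way. The forecaster judged the cumulene with its oxygen on nitrogen to be the less stable arrangement, so it expected the product side to lie above the reactant side. From both points the forecaster concluded that the barrier should be high and that the transition state should come late. The forecaster pictured C2-O1 as stretched beyond a normal bond there, and it expected O5-N8 to be the shorter of the two distances.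

Next, what the calculation gives, geometry to start with. The saddle point has O5-N8 at 1.77 Å and C2-O1 at 2.57 Å at the transition state. For reference, the calculation gives C2-O1 at 1.39 Å at the reactant end of the path and O5-N8 at 1.46 Å at the product end of the path. A note to myself on definitions: bond orders are Wiberg bond orders in the IAO basis and charges are IAO charges. At the saddle point the calculation finds a C2-O1 bond order of 0.03 at the transition state and an O5-N8 bond order of 0.58. Put as progress, C2-O1 stands at 98% of its change in bond order, and O5-N8 stands at 65% of its change in bond order. On the sequence, along the path C2-O1 changes before O5-N8, and along the path the bonds change in one stage. The rest of the ring is caught in between its two drawings: the calculation gives a C9-N8 bond order of 2.19 at the transition state and a C2-C9 bond order of 1.52, and on the formate side an O1-C3 bond order of 1.70 and a C3-O5 bond order of 1.27. Now the charge on the departing oxygen: the calculation puts -0.33 e on O1 at the reactant end of the path and -0.51 e on O1 at the transition state. The saddle point carries a single imaginary frequency of 231i cm-1, and of the stretching of the two forming and breaking bonds in the imaginary mode, O5-N8 makes up 78%.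

Then the energies. The convention for these notes: what follows is electronic energy at B3LYP-D3(BJ)/def2-SVP in the gas phase wherever nothing else is named, with each barrier counted from the minimum at the reactant end of the path. The calculation gives a barrier of 74.4 kcal/mol in electronic energy above the minimum at the reactant end of the path at B3LYP-D3(BJ)/def2-SVP in the gas phase. For the whole step it gives a reaction energy of 69.5 kcal/mol in electronic energy between the minima at the two ends of the path at B3LYP-D3(BJ)/def2-SVP in the gas phase.

Verdicts, guess by guess. On the height of the climb, the blind forecast of 38.0 kcal/mol for the barrier in electronic energy above the minimum at the reactant end of the path at B3LYP-D3(BJ)/def2-SVP in the gas phase came out 36.4 kcal/mol too low. On where the saddle point sits along the path, the blind forecast that the transition state would be late holds: this is a late transition state. For the new bond to nitrogen, the blind forecast of 1.85 Å for O5-N8 at the transition state came out 0.08 Å too long, which counts as a hit. For the bond from carbon to the leaving oxygen, the forecast of 1.95 Å for C2-O1 came out 0.62 Å too short. On the same geometries the more reliable ωB97M-V/def2-TZVP gives this step a barrier of 83.5 kcal/mol and a reaction energy of +75.2 kcal/mol.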